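The structure to be discussed is `CC(C)(C)C(=O)[N:6]1[CH2:3][CH2:1][N:7]([C:8](N2C(=O)[C@H](CCCN=C(N)N)[C@H]2C(=O)O)=[O:4])[CH2:2][CH2:5]1`. The structures and energies were computed with OrbMol v2, a neural network potential. Begin at the tert-butyl group at the far end of the drawing. Its quaternary carbon is bonded to a carbonyl carbon, and that carbonyl carbon is bonded to N6, forming an amide. N6 is a member of a piperazine ring, whose bonds run N6-C3, C3-C1, C1-N7, N7-C2, C2-C5 and C5-N6. What happens here is a piperazine ring leaving its chair. All of these ring atoms make up the moving part: C3 and C5 flank N6, while C1 and C2 flank N7. Beyond the ring, N7 is bonded to C8, which carries the carbonyl oxygen O4. C8 is also bonded to the nitrogen of a lactam ring, giving a urea centred on C8. That lactam bears a carboxylic acid on the carbon beside its nitrogen, and on the adjacent carbon a propyl chain ending in a guanidine group. The amide at N6 and the urea at N7 therefore sit directly on the moving ring.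

The drawing leaves several questions open. Which shapes does the ring adopt at the ends of the step? How far is the ring puckered along the way? What happens to the bond angles around N7, and how far does the N7-C8 bond turn? From the chair the ring goes over to a boat-like form. The ring's puckering amplitude reads 0.59 Å in the transition state, against 0.56 Å in the chair and 0.77 Å in the boat-like form. In the chair the total of the bond angles around N7 is about 350°, at the saddle point 359°, in the boat-like form about 360°. At the transition state the twist about N7-C8 (zero when flat) comes to about 15°. The potential mimics ωB97M-V/def2-TZVPD. What, then, does the step cost? Barriers start from the starting minimum, as gas-phase electronic energy, if nothing else is said. The path from the chair to the transition state has a barrier of 7.4 kcal/mol in electronic energy. One initial conformer lies behind the barrier. The same passage takes 8.3 kcal/mol as the free energy of activation at 298 K (low modes after Grimme). Counted from the start, the final form is 3.4 kcal/mol higher in electronic energy. The free energy of the step at 298 K comes to 4.5 kcal/mol. The boat-like form needs 4.0 kcal/mol in electronic energy for the reverse step. The step ends before the inverted chair, which was not computed.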